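The forecaster thought at once of a double hydrogen transfer passing through a cyclic arrangement of the reacting atoms. What it saw can be read off the drawing: `C[C:5]#[CH:9].[H]/N=N\[CH:7](C)[NH2:4]>>C[CH:5]=[CH2:9].[H]/N=N\[C:7](C)=[N:4]\[H]`. To fix the names, partner A is `[H]/N=N\[CH:7](C)[NH2:4]`, which bears N4, H4, C7 and H7, and partner B is `[CH:9]#[C:5]C`, which bears C5 and C9. In partner A the carbon C7 carries a methyl group, the hydrogen H7, the amino nitrogen N4 and an azo group, and N4 in turn carries H4. In partner B the carbon C5 bears a methyl group and C9 is the terminal carbon of the triple bond. As drawn, C7-H7 breaks and C5-H7 forms, N4-H4 breaks and C9-H4 forms, C7-N4 rises to a double bond, and the products are `C=CC` and `[H]/N=N\C(C)=N\[H]`.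

The forecaster reasoned that the new carbon-nitrogen double bond would end up next to the azo group, and it reasoned that this would pull the reaction toward the products and ease the climb. Against this, the forecaster argued that a carbon-hydrogen bond would have to be given up, which it thought harder than parting with a hydrogen on nitrogen. The barrier was therefore expected to lie above that of the simplest transfers of this type. On the geometry, the forecaster pictured the hydrogen passing from carbon to carbon as running ahead of the other. The bond from nitrogen to H4 should then be stretched only moderately at the saddle point, and the new bond from C9 to H4 should still be long there. As to position, the forecaster judged that a favourable reaction energy and the cost of the carbon-hydrogen bond would offset one another, so that the transition state should be central.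

Turning to the optimised structures, the geometry comes before the energy. The reacting atoms form a ring of six atoms at the transition state, and the path has a single stage. The motion across the saddle point is characterised by a single imaginary frequency of 1366i cm-1. For the hydrogen that leaves nitrogen, the starting point is N4-H4 at 1.02 Å at the reactant end of the path, and the saddle point has N4-H4 at 1.19 Å at the transition state. On this length, the forecast of 1.20 Å for N4-H4 was 0.01 Å too long, which counts as a hit. The same hydrogen is on its way to the terminal carbon, where the optimised saddle point places C9-H4 at 1.48 Å, to be set beside C9-H4 at 1.09 Å at the product end of the path. The blind forecast of 1.40 Å for C9-H4 at the transition state was 0.08 Å too short, which counts as a hit. The other hydrogen, H7, is found between its two carbons with C7-H7 at 1.35 Å and C5-H7 at 1.34 Å.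

Lengths of different kinds of bond are awkward to set against each other, and bond orders offer a common scale. For what follows, charges are IAO charges and bond orders are Wiberg bond orders in the IAO basis. On the side of H7, C7-H7 has made 52% of its change in bond order at the transition state, and C5-H7 has made 49% of its change in bond order. On the side of H4, N4-H4 has made 36% of its change in bond order, and C9-H4 has made 35% of its change in bond order. The two bonds that only change their order show a C7-N4 bond order of 1.30 and a C5-C9 bond order of 2.30. A single index for the whole ring is a synchronicity of 0.88 at the transition state. Over the bonds to hydrogen, on average the four forming and breaking bonds stand at 43% of their change in bond order at the transition state. With regard to where the saddle point lies along the path, the blind forecast that the transition state would be central holds: the transition state is central.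

The energies remain. By way of convention, the level is B3LYP-D3(BJ)/def2-SVP in the gas phase and the energies are given in electronic energy, unless something else is named; a barrier is counted from the separated molecules. The two sides of the reaction are separated by a reaction energy of -19.9 kcal/mol in electronic energy between the separate, relaxed molecules of the two sides at B3LYP-D3(BJ)/def2-SVP in the gas phase. The climb to the saddle point is a barrier in electronic energy above the separated molecules at B3LYP-D3(BJ)/def2-SVP in the gas phase that comes to 30.5 kcal/mol. Set against that figure, the blind forecast of 28.0 kcal/mol for the barrier in electronic energy above the separated molecules at B3LYP-D3(BJ)/def2-SVP in the gas phase was 2.5 kcal/mol too low. This step's barrier is better taken from ωB97M-V/def2-TZVP, which on the same geometries gives 41.3 kcal/mol.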